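In `C=C[CH:5]([NH2:6])[CH3:1].O=[C:9]=[NH:3]>>[H]/[N:6]=[CH:5]\C=C.O=[C:9]([NH2:3])[CH3:1]` you have two bonds to make, C1-C9 and N3-H6, and two to break, C1-C5 and H6-N6. A class means here the same pattern of bonds that form, break or change their order, between the same elements; its members are steps of two public data sets, computed anew.

What are you looking at on the left? One molecule is a primary amine. Its carbon C5 carries four things: the amino nitrogen N6, the methyl carbon C1, a vinyl group and one hydrogen. N6 bears two hydrogens, and H6 is one of them. The partner is isocyanic acid: C9 stands between an oxygen and N3, with a double bond to each, and N3 carries one hydrogen of its own. Neither molecule has a formal charge.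

What has to cross from one molecule to the other? Two atoms do. The methyl carbon C1 leaves C5 and ends up on C9, and H6 leaves N6 and ends up on N3. And the bonds between the atoms that stay joined? C5-N6 rises to a double bond, and C9-N3 drops to a single bond. Where is the ring in all this? At the saddle point the reacting atoms form a ring of six atoms, running C1, C5, N6, H6, N3, C9 and back to C1.

And what stands on the right? One product is an imine with a new double bond between C5 and N6: N6 now bears a single hydrogen, and C5 has its vinyl group and its hydrogen. The other is acetamide, where C9 now bears the methyl group, and N3 is an amino nitrogen with two hydrogens.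

Counted from the separated molecules: electronic energies, gas phase, geometries from B3LYP-D3(BJ)/def2-SVP throughout. Between B3LYP/def2-SVP and B3LYP-D3(BJ)/def2-SVP this step's barrier moves by -5.4 kcal/mol: from 66.3 kcal/mol to 60.9 kcal/mol. The 88 steps of its class computed alike show -7.2 kcal/mol in the median for that change, eight of ten between -8.4 kcal/mol and -5.7 kcal/mol: this step lies over the upper end of that span. In eight of ten or more of these steps the class's median, added to the barrier at B3LYP/def2-SVP, gave the barrier at B3LYP-D3(BJ)/def2-SVP to within 1.5 kcal/mol: on a next step of the class computed alike allow for that much. For this step the sum is 59.1 kcal/mol and the barrier at B3LYP-D3(BJ)/def2-SVP 60.9 kcal/mol: 1.8 kcal/mol apart, outside the allowance; taken as it is, the barrier at B3LYP/def2-SVP misses that at B3LYP-D3(BJ)/def2-SVP by 5.4 kcal/mol; this step is one of the 88 steps counted.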